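Which atoms make up the ring of five in which the bonds change at the saddle point? You read them off the reaction as drawn: `CC/[CH:8]=[N+:6](/C)[CH2-:1].C/[CH:3]=[CH:2]/C>>CC[C@H:8]1[N:6](C)[CH2:1][C@H:2](C)[C@H:3]1C`. As drawn, from left to right, this step is a 1,3-dipolar cycloaddition of an azomethine ylide to an alkene.

Take the ylide, `[CH2-:1]/[N+:6](C)=[CH:8]\CC`, to begin with. Its three-atom chain is C1, N6, C8. C1 is a methylene end with the formal negative charge. N6 has the formal positive charge, carries a methyl group and is double-bonded to C8. And C8? It bears one hydrogen and an ethyl group. Now the alkene, `C/[CH:3]=[CH:2]/C`: C2 and C3 share the double bond, and each bears one hydrogen and one methyl group, drawn on opposite sides of that double bond. Those are your five atoms: C1, N6, C8, C3 and C2.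

Which bonds change? Two bonds form: C1-C2 joins the methylene end to one alkene carbon, and C8-C3 joins the other end of the ylide to the other alkene carbon. C8-N6 drops to a single bond, and so does C3-C2. What is new in the product, `CC[C@@H:8]1[C@H:3](C)[C@@H:2](C)[CH2:1][N:6]1C`? It has a saturated five-membered ring, a pyrrolidine, closed by the two new bonds. N6 is now a neutral amine nitrogen, and C8, C2 and C3 are stereocentres, each bearing one hydrogen.

The class here is one where two molecules meet at the saddle point; the barriers stand above the separated molecules, and B3LYP-D3(BJ)/def2-SVP supplied energies, geometries and harmonic frequencies, for ideal gases at 298.15 K, 1 atm each. Zero-point energy, thermal enthalpy and entropy all change on the way up; the first two changes, and minus the temperature times the third, make the electronic barrier a free energy of activation. A barrier of 18.2 kcal/mol in free energy stands beside this step's electronic barrier of 2.7 kcal/mol: the correction is +15.5 kcal/mol. +14.0 kcal/mol is the entropy term by itself: where two molecules moved and turned freely, one unit does so at the saddle point, and the rest has become vibration. Four in five of 170 counted steps of the class show a correction from +13.3 kcal/mol to +15.2 kcal/mol, median +14.3 kcal/mol; this step's correction lies over that range. Add 14.3 kcal/mol to a further step's electronic barrier to estimate its barrier in free energy; of the class's counted steps at least four in five lay within the margin, 1.0 kcal/mol. Here: 2.7 kcal/mol plus 14.3 kcal/mol makes 17.0 kcal/mol, against 18.2 kcal/mol computed: 1.2 kcal/mol apart, outside the margin.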